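`C[C:6]1=[C:4](Br)[C@H:3]2CC[C@@H:9]1[C:5]2=[O:7]`

Reading this as someone who makes molecules, I start with the drawing. C4 carries the bromine and C6 carries a methyl group, and these two carbons share the ring double bond. Beside them stand the ring-junction carbons C3 and C9, each with one hydrogen. The carbonyl carbon C5 joins C3 and C9 as a one-atom bridge, and a chain of two methylene groups links them as well.

The step as drawn is `C[C:6]1=[C:4](Br)[C@H:3]2CC[C@@H:9]1[C:5]2=[O:7]>>C[C:6]1=[CH:9]CC[CH:3]=[C:4]1Br.[C-:5]#[O+:7]`.

As drawn, from left to right, this step is a cheletropic loss of carbon monoxide from a cyclic ketone to a diene.

Setting the two sides against each other, C3-C5 and C9-C5 break. C3-C4 rises to a double bond, C6-C9 rises to a double bond, C5-O7 rises to a triple bond, and C4-C6 drops to a single bond. The bridge carbon leaves with its oxygen as carbon monoxide, and what remains is a six-membered ring carrying the bromine and the methyl group.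

What does this step cost, and what is its reaction energy? And how far do those two numbers differ from level to level on the same structures? The saddle point and the minima on both sides were optimised at B3LYP-D3(BJ)/def2-SVP, and each further level here is a single point on those geometries. For what comes next, the level is B3LYP-D3(BJ)/def2-SVP in the gas phase and the energies are given in electronic energy, unless something else is named; a barrier is counted from the reactant at its lowest located minimum.

The optimised structures give a barrier in electronic energy above the reactant at its lowest located minimum at B3LYP-D3(BJ)/def2-SVP in the gas phase that comes to 35.6 kcal/mol. Beside it stands a 12.5 kcal/mol reaction energy in electronic energy between the separate, relaxed molecules of the two sides at B3LYP-D3(BJ)/def2-SVP in the gas phase.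

Keeping the functional and changing the basis set, the calculation arrives at a barrier in electronic energy above the reactant at its lowest located minimum at B3LYP-D3(BJ)/def2-TZVP//B3LYP-D3(BJ)/def2-SVP in the gas phase that comes to 32.6 kcal/mol. With it comes a 6.6 kcal/mol reaction energy in electronic energy between the separate, relaxed molecules of the two sides at B3LYP-D3(BJ)/def2-TZVP//B3LYP-D3(BJ)/def2-SVP in the gas phase. Set against B3LYP-D3(BJ)/def2-SVP, B3LYP-D3(BJ)/def2-TZVP//B3LYP-D3(BJ)/def2-SVP lowers the barrier, counted from the reactant at its lowest located minimum, by 3.0 kcal/mol, both in electronic energy in the gas phase.

Staying on that basis set, I turn to a new functional, which brings a barrier in electronic energy above the reactant at its lowest located minimum at M06-2X/def2-TZVP//B3LYP-D3(BJ)/def2-SVP in the gas phase that comes to 36.1 kcal/mol. The two sides of the reaction are then separated by a 6.7 kcal/mol reaction energy in electronic energy between the separate, relaxed molecules of the two sides at M06-2X/def2-TZVP//B3LYP-D3(BJ)/def2-SVP in the gas phase. Set against B3LYP-D3(BJ)/def2-SVP, M06-2X/def2-TZVP//B3LYP-D3(BJ)/def2-SVP moves the barrier, counted from the reactant at its lowest located minimum, by 0.5 kcal/mol, which counts as about the same, both in electronic energy in the gas phase.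

One more functional on that basis set yields a barrier in electronic energy above the reactant at its lowest located minimum at ωB97M-V/def2-TZVP//B3LYP-D3(BJ)/def2-SVP in the gas phase that comes to 38.7 kcal/mol. Its partner is a 9.0 kcal/mol reaction energy in electronic energy between the separate, relaxed molecules of the two sides at ωB97M-V/def2-TZVP//B3LYP-D3(BJ)/def2-SVP in the gas phase. Set against B3LYP-D3(BJ)/def2-SVP, ωB97M-V/def2-TZVP//B3LYP-D3(BJ)/def2-SVP raises the barrier, counted from the reactant at its lowest located minimum, by 3.1 kcal/mol, both in electronic energy in the gas phase.

Back on the basis set of the optimisation, a further functional gives a barrier in electronic energy above the reactant at its lowest located minimum at ωB97X-D/def2-SVP//B3LYP-D3(BJ)/def2-SVP in the gas phase that comes to 43.5 kcal/mol. Next to that stands a 16.7 kcal/mol reaction energy in electronic energy between the separate, relaxed molecules of the two sides at ωB97X-D/def2-SVP//B3LYP-D3(BJ)/def2-SVP in the gas phase. Set against B3LYP-D3(BJ)/def2-SVP, ωB97X-D/def2-SVP//B3LYP-D3(BJ)/def2-SVP raises the barrier, counted from the reactant at its lowest located minimum, by 8.0 kcal/mol, both in electronic energy in the gas phase.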